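Start with the bonds that have to be made and broken, named by their atom labels, and read them off this step: `CC(C)(C)[C@@:5]1(C)[CH:6]=[CH:7][CH2:1][S:3]1(=O)=O>>CC(C)(C)/[C:5](C)=[CH:6]/[CH:7]=[CH2:1].O=[S:3]=O`.
The step drawn here, read from left to right, is a cheletropic loss of sulfur dioxide from a 3-sulfolene to a diene.
What do you have on the left? You have one five-membered ring of four carbons and one sulfur. In that ring, S3 is bonded to C5 and to C1, and it also carries two doubly bonded oxygens. C1 is a methylene carbon, C6 and C7 each carry one hydrogen and share the ring's double bond, and C5 carries a methyl group and a tert-butyl group. What do you have on the right? You have two molecules: sulfur dioxide, made of S3 and its two oxygens, and an open-chain diene with the carbon chain C5, C6, C7, C1. Which bonds are gone? C5-S3 and C1-S3 break. Which bonds are new? No pair of atoms that was unbonded on the left is bonded on the right, but C5-C6 rises to a double bond and C7-C1 rises to a double bond, while C6-C7 drops to a single bond. As drawn, C5 has a defined configuration in the ring, and C5-C6 has a defined geometry in the diene, with the tert-butyl group trans to C7.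
Reaction energies are differences between the separate, relaxed molecules of the two sides; the energies are electronic, in the gas phase; one set of geometries, optimised at B3LYP-D3(BJ)/def2-SVP, serves both levels.
From B3LYP-D3(BJ)/def2-SVP to ωB97M-V/def2-TZVP this step's reaction energy goes from 9.7 kcal/mol to 15.9 kcal/mol; that is a shift of +6.2 kcal/mol.
Over 493 counted steps of this class, the shift has a median of +8.8 kcal/mol, eight of ten from +7.6 kcal/mol to +10.1 kcal/mol; this step, one of those counted, lies under that span.
Given a further step of the class, the estimate of the reaction energy at ωB97M-V/def2-TZVP is the value at B3LYP-D3(BJ)/def2-SVP plus 8.8 kcal/mol; 1.3 kcal/mol is the margin, that span's farthest reach from its median; that margin is on the change of level alone.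
On this step: 9.7 kcal/mol plus 8.8 kcal/mol gives 18.5 kcal/mol; the calculation at ωB97M-V/def2-TZVP has 15.9 kcal/mol, a gap of 2.6 kcal/mol, outside the margin.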